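`CC(=O)/[CH:2]=[CH:6]/[CH:9]=[CH2:1].c1coc(C[CH:5]=[O:4])n1`

Six reacting atoms make up the ring at the saddle point, C1, C9, C6, C2, O4 and C5, and the step that closes it is drawn as `CC(=O)/[CH:2]=[CH:6]/[CH:9]=[CH2:1].c1coc(C[CH:5]=[O:4])n1>>CC(=O)[C@@H:2]1[CH:6]=[CH:9][CH2:1][C@@H:5](Cc2ncco2)[O:4]1`. What can be read from the drawing alone? C1 is the methylene end of the chain, and C2 is the carbon at the other end, the one that carries the acetyl group. C5 and O4 are the carbon and the oxygen of the aldehyde group, and a methylene group links C5 to the five-membered ring. Two bonds form, C1-C5 and C2-O4. In the drawn product C9-C6 rises to a double bond, while C1-C9, C6-C2 and C5-O4 each drop to a single bond. The step drawn here, read from left to right, is a hetero-Diels-Alder reaction of a diene with a heterodienophile.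

Before any barrier is quoted, where do the structures come from? The saddle point and the minima on both sides were optimised at B3LYP-D3(BJ)/def2-SVP in the gas phase, and the transition state is exo. Every other level named here is a single point on those structures. Three things remain open. How high is the barrier at the level of the geometry? What does each other level give for this saddle point? And how far apart do those numbers stand?

Unless the sentence names something else, read every energy as electronic energy at B3LYP-D3(BJ)/def2-SVP in the gas phase and every barrier as measured from the separated molecules. The calculation gives a barrier of 16.2 kcal/mol at B3LYP-D3(BJ)/def2-SVP in the gas phase, in electronic energy, above the separated molecules. A sceptic asks about the basis set next, and a change of basis set alone gives a barrier of 21.7 kcal/mol at B3LYP-D3(BJ)/def2-TZVP//B3LYP-D3(BJ)/def2-SVP in the gas phase, in electronic energy, above the separated molecules. What of the functional? A change of functional alone gives a barrier of 19.3 kcal/mol at ωB97X-D/def2-SVP//B3LYP-D3(BJ)/def2-SVP in the gas phase, in electronic energy, above the separated molecules. With functional and basis set both changed, the result is a barrier of 22.3 kcal/mol at ωB97X-D/6-311+G(d,p)//B3LYP-D3(BJ)/def2-SVP in the gas phase, in electronic energy, above the separated molecules.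

Now the reaction energies, level by level in the same order. The level of the geometry has a -26.1 kcal/mol reaction energy at B3LYP-D3(BJ)/def2-SVP in the gas phase, in electronic energy, between the separate, relaxed molecules of the two sides. The change of basis set alone brings a -18.1 kcal/mol reaction energy at B3LYP-D3(BJ)/def2-TZVP//B3LYP-D3(BJ)/def2-SVP in the gas phase, in electronic energy, between the separate, relaxed molecules of the two sides. The change of functional alone brings a -32.5 kcal/mol reaction energy at ωB97X-D/def2-SVP//B3LYP-D3(BJ)/def2-SVP in the gas phase, in electronic energy, between the separate, relaxed molecules of the two sides. Both changes at once bring a -26.5 kcal/mol reaction energy at ωB97X-D/6-311+G(d,p)//B3LYP-D3(BJ)/def2-SVP in the gas phase, in electronic energy, between the separate, relaxed molecules of the two sides.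

That leaves the last question: how far does each barrier stand from the one at the level of the geometry? Take the change of basis set to begin with. Set against B3LYP-D3(BJ)/def2-SVP, B3LYP-D3(BJ)/def2-TZVP//B3LYP-D3(BJ)/def2-SVP raises the barrier, counted from the separated molecules, by 5.5 kcal/mol; both barriers are in electronic energy in the gas phase. For the change of functional, set against B3LYP-D3(BJ)/def2-SVP, ωB97X-D/def2-SVP//B3LYP-D3(BJ)/def2-SVP raises the barrier, counted from the separated molecules, by 3.1 kcal/mol; both barriers are in electronic energy in the gas phase. And with both changes at once, set against B3LYP-D3(BJ)/def2-SVP, ωB97X-D/6-311+G(d,p)//B3LYP-D3(BJ)/def2-SVP raises the barrier, counted from the separated molecules, by 6.1 kcal/mol; both barriers are in electronic energy in the gas phase.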